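What could the forecaster see, and what not? It had the structures, the bonds that change, the level and the medium, and it had no number from the calculation. The step as drawn is `C/[N+:4]([CH2-:8])=[CH:5]\[C:3](C)=O.CCOC[C:9]#[CH:7]>>CCOC[C:9]1=[CH:7][CH2:8][N:4](C)[C@@H:5]1[C:3](C)=O`. The step drawn here, read from left to right, is a 1,3-dipolar cycloaddition of an azomethine ylide to an alkyne. Partner A is `[CH2-:8]/[N+:4](C)=[CH:5]/[C:3](C)=O`, which bears C3, N4, C5 and C8, and partner B is `[CH:7]#[C:9]COCC`, which bears C7 and C9.

What can be read off these drawings? C8 is a methylene end on N4, and C5 carries the acetyl group through C3. C7 is the terminal carbon of the triple bond, and C9 carries the ethoxymethyl arm. C5-C9 forms between the two substituted carbons, and C8-C7 forms between the two others. The product `CCOCC1=CCN(C)[C@@H]1C(C)=O` holds a five-membered ring.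

What would someone reason from that alone? The forecaster reasoned that the two ends of the ylide would differ strongly. C8 should be the more nucleophilic end, and C5 should be held back by the acetyl group. The forecaster expected a shorter forming distance at C8-C7 and a longer one at C5-C9. It judged the alkyne essentially unactivated and the ylide stabilised by the acetyl group. That pairing should push the barrier up. It pictured an early transition state with both forming bonds still long.

What has to be known now is what the path does. How many stages does it have? Along the path the bonds change in one stage.

How far apart are the reacting carbons at the saddle point? The optimised structure has C8-C7 measuring 2.27 Å at the transition state. The forecast of 2.20 Å for C8-C7 was 0.07 Å too short, which counts as a hit. For the other forming bond, the same structure has C5-C9 measuring 2.56 Å. The forecast of 2.42 Å for C5-C9 was 0.14 Å too short, which counts as a hit. For comparison, the ring closes with C5-C9 measuring 1.52 Å at the product end of the path and C8-C7 measuring 1.50 Å.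

How much bonding lies behind those distances? By bond order is meant the Wiberg bond order in the IAO basis, by charge the IAO charge, at B3LYP-D3(BJ)/def2-SVP. The saddle point carries a C5-C9 bond order of 0.18 at the transition state and a C8-C7 bond order of 0.29. Around these two it has a C9-C7 bond order of 2.58, a C5-C3 bond order of 1.17 and a C8-N4 bond order of 1.39. Set against the whole path, C5-C9 has made 18% of its change in bond order, and C8-C7 has made 28% of its change in bond order. On average the two forming bonds stand at 23% of their change in bond order. Now the position of the saddle point on the path. The blind forecast that the transition state would be early holds: the transition state is early.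

Does charge pass between the partners on the way up? Partner A has given up 0.09 e of charge at the transition state, and partner B has taken up 0.09 e of charge at the transition state. And what do the frontier orbitals offer each side? The gap from the HOMO of partner A to the LUMO of partner B at B3LYP-D3(BJ)/def2-SVP, 5.8 eV, and the gap from the HOMO of partner B to the LUMO of partner A at B3LYP-D3(BJ)/def2-SVP, 5.8 eV, are about the same.

Energies come next, and their convention has to be fixed beforehand: what follows is electronic energy at ωB97X-D/def2-TZVP on geometries from B3LYP-D3(BJ)/def2-SVP in the gas phase, with each barrier counted from the complex of the two partners, wherever nothing else is named. What does the whole step release? Between its two ends lies a -66.3 kcal/mol reaction energy at ωB97X-D/def2-TZVP//B3LYP-D3(BJ)/def2-SVP in the gas phase, in electronic energy, between the minima at the two ends of the path. What does it cost to bring each partner into its saddle-point shape? The electronic distortion energy of partner A at B3LYP-D3(BJ)/def2-SVP in the gas phase, 7.1 kcal/mol, and that of partner B, 7.7 kcal/mol, are about the same. What do the distorted partners get back from each other? Their contact brings an electronic interaction energy of -15.1 kcal/mol between the two distorted partners at the transition state at B3LYP-D3(BJ)/def2-SVP in the gas phase.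

That leaves the height of the saddle point, and the question of how much the answer depends on the method. On the geometries optimised at B3LYP-D3(BJ)/def2-SVP, the saddle point's and those of the minima on both sides, the barrier in electronic energy above the complex of the two partners in the gas phase comes to 7.0 kcal/mol at B3LYP-D3(BJ)/def2-SVP, 8.4 kcal/mol at B3LYP/6-31G(d), 8.2 kcal/mol at B3LYP-D3(BJ)/def2-TZVP, 7.2 kcal/mol at M06-2X/6-31G(d) and 9.8 kcal/mol at ωB97X-D/def2-TZVP. The blind forecast of 16.5 kcal/mol for the barrier in electronic energy above the complex of the two partners at ωB97X-D/def2-TZVP//B3LYP-D3(BJ)/def2-SVP in the gas phase was 6.7 kcal/mol too high.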